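Here is my step: `C[C:3](C)=[N+:2]([O-])[O-].CC(C)(C)[CH:5]=[O:9]>>CC(C)(C)[C@H:5]([C:3](C)(C)[N+:2](=O)[O-])[O-:9]`. Partner A is `C[C:3](C)=[N+:2]([O-])[O-]`, which bears N2 and C3, and partner B is `CC(C)(C)[CH:5]=[O:9]`, which bears C5 and O9.

I begin with the frontier orbitals. I write down the HOMO of partner A at -4.9 eV at B3LYP-D3(BJ)/ma-def2-SVP (with p functions on hydrogen) and the LUMO of partner A at 0.3 eV at B3LYP-D3(BJ)/ma-def2-SVP (with p functions on hydrogen). Next to them I write the HOMO of partner B at -7.3 eV at B3LYP-D3(BJ)/ma-def2-SVP (with p functions on hydrogen) and the LUMO of partner B at -1.1 eV at B3LYP-D3(BJ)/ma-def2-SVP (with p functions on hydrogen). Which filled orbital faces which empty one? I pair them both ways. The gap from the HOMO of partner B to the LUMO of partner A at B3LYP-D3(BJ)/ma-def2-SVP (with p functions on hydrogen), 7.5 eV, is larger than the gap from the HOMO of partner A to the LUMO of partner B at B3LYP-D3(BJ)/ma-def2-SVP (with p functions on hydrogen), 3.8 eV.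

Now I turn to the drawing. As drawn, from left to right, this step is an addition of a nitronate to an aldehyde, the carbon-carbon step of the Henry reaction. I read the atoms one at a time. C3 carries two methyl groups and is double-bonded to N2. N2 carries a formal positive charge and two oxygens, each with a formal negative charge. C5 carries a tert-butyl group and one hydrogen, and it is double-bonded to O9. One bond forms: C3-C5. C3-N2 drops to a single bond, and one of the bonds from N2 to oxygen rises to a double bond. C5-O9 drops to a single bond. O9 ends with a formal negative charge. I will follow three of these bonds, C3-C5, C3-N2 and C5-O9, through one step.

I have four questions. How long is the new bond at the saddle point? How far has it come? Does charge pass between the partners? What does the climb cost?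

I need the meaning of my bond orders and charges before I go on. Bond orders are Wiberg bond orders in the IAO basis and charges are IAO charges, at B3LYP-D3(BJ)/ma-def2-SVP (with p functions on hydrogen).

I go to the saddle point. The optimised structure has a single imaginary frequency of 326i cm-1. Its new bond stands at a C3-C5 distance of 1.92 Å at the transition state. For comparison, I note a C3-C5 distance of 1.70 Å at the product end of the path. Now I take the three bonds in turn, and I find C3-C5 with a bond order of 0.56 at the transition state, C3-N2 with a bond order of 1.06 and C5-O9 with a bond order of 1.38. How far along is the new bond? C3-C5 has made 72% of its change in bond order. Where does that place the saddle point on the path? The transition state is late. Is there any intermediate stop on the way? The path has a single stage.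

Next I follow the electrons. Partner A has given up 0.54 e of charge at the transition state, and partner B has taken up 0.54 e of charge at the transition state.

Now I can ask about energy. Unless something else is named, an energy here is an electronic energy at ωB97M-V/def2-TZVP on geometries from B3LYP-D3(BJ)/ma-def2-SVP (with p functions on hydrogen) in a conductor-like polarizable continuum model of dimethyl sulfoxide and a barrier is counted from the separated molecules; the geometries were optimised in that medium too.

How high is the climb? I settle on a barrier of 8.2 kcal/mol above the separated molecules, in electronic energy at ωB97M-V/def2-TZVP//B3LYP-D3(BJ)/ma-def2-SVP (with p functions on hydrogen) in a conductor-like polarizable continuum model of dimethyl sulfoxide.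

What does bending each partner into shape cost, and what comes back from their contact? The 14.3 kcal/mol of electronic energy to distort partner A, the 23.8 kcal/mol of electronic energy to distort partner B and the electronic interaction energy of -28.8 kcal/mol between them add up to the barrier of 9.3 kcal/mol in electronic energy above the separated molecules at B3LYP-D3(BJ)/ma-def2-SVP (with p functions on hydrogen) in a conductor-like polarizable continuum model of dimethyl sulfoxide.

Where does the step end? It ends with a 3.0 kcal/mol reaction energy between the separate, relaxed molecules of the two sides, in electronic energy at ωB97M-V/def2-TZVP//B3LYP-D3(BJ)/ma-def2-SVP (with p functions on hydrogen) in a conductor-like polarizable continuum model of dimethyl sulfoxide.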